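`C[S@@:8](=O)[O:7][CH2:2][C:3](c1ccccc1Cl)=[CH2:6]`

The ring of five reacting atoms at the saddle point, S8, O7, C2, C3 and C6, can be read from the reaction as drawn: `C[S@@:8](=O)[O:7][CH2:2][C:3](c1ccccc1Cl)=[CH2:6]>>C[S@:8](=O)([CH2:6][C:3](c1ccccc1Cl)=[CH2:2])=[O:7]`. As drawn, from left to right, this step is a [2,3] rearrangement of an allyl sulfinate to an allyl sulfone. In the reactant, the sulfinate, S8 carries a methyl group and a doubly bonded oxygen, is drawn with a defined configuration, and is joined by a single bond to O7. O7 is bonded to the methylene carbon C2. C2 is attached to C3, the inner alkene carbon. C3 bears a benzene ring with a chlorine atom ortho to the point of attachment, and it is doubly bonded to the terminal methylene carbon C6. As drawn, C6-S8 forms and C2-O7 breaks. C3-C2 rises to a double bond, C6-C3 drops to a single bond, and O7-S8 rises to a double bond. In the product, the sulfone, S8 bears two doubly bonded oxygens and a new bond to C6, and C2 is now the terminal methylene carbon of the alkene. Measured from the reactant at its lowest located minimum, the two barriers share one level, B3LYP-D3(BJ)/def2-SVP in the gas phase, which also gave geometries and harmonic frequencies; in this class one molecule passes through the saddle point. The energy that vibrations keep at absolute zero, the zero-point energy, differs between starting point and saddle point: that difference is added to the electronic barrier. With zero-point energy the barrier of this step reads 35.0 kcal/mol, in electronic energy 35.9 kcal/mol: they differ by the correction, -0.9 kcal/mol. -1.1 kcal/mol is the median correction over 48 of the class's steps, and -1.4 kcal/mol to -0.9 kcal/mol holds four in five of them; the step told here lies at the upper end of that range. The rule to carry over: electronic barrier less 1.1 kcal/mol gives the barrier with zero-point energy, within 0.3 kcal/mol for at least four in five counted steps. Checked on this step itself: 34.8 kcal/mol from the rule, 35.0 kcal/mol from the calculation, a distance of 0.2 kcal/mol, inside the margin.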